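Could you walk me through how these two molecules end up as one ring?

Gladly. Let us begin with the drawing and take it slowly: `[CH2:9]=[N+:5]=[N-:4].C[C:6](C)=[N:1]C1CC1>>C[C:6]1(C)[CH2:9][N:5]=[N:4][N:1]1C1CC1`.

The first molecule is a chain of three atoms. C9 is a methylene end with two hydrogens. It is double-bonded to N5, and N5 is double-bonded to N4. N5 carries the formal plus charge and N4 the formal minus charge. The second molecule has a carbon-nitrogen double bond between C6 and N1. Two methyl groups sit on C6, and a cyclopropyl group sits on N1.

Now compare the right side of the drawing. C9 is bonded to C6 there, and N4 is bonded to N1. The chain and the pair C6, N1 are joined at both ends, so a ring closes. Count round it, through C6, C9, N5, N4 and N1, and you reach five atoms. The two methyl groups stay on C6 and the cyclopropyl group stays on N1. Two bonds form, C9-C6 and N4-N1. C6-N1 drops to a single bond, and so does C9-N5. The formal charges are gone from the drawn product.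

The step drawn here, read from left to right, is a 1,3-dipolar cycloaddition of a diazo compound to an imine.

To follow the path, we need two conventions. Unless something else is named, barriers are counted from the complex of the two partners and given in electronic energy, in the gas phase, at B3LYP-D3(BJ)/def2-SVP. Also, by bond order is meant the Wiberg bond order in the IAO basis.

How high is the climb? The calculation gives a barrier of 26.2 kcal/mol in electronic energy above the complex of the two partners at B3LYP-D3(BJ)/def2-SVP in the gas phase. Beside it stands a barrier of 27.3 kcal/mol in electronic energy above the complex of the two partners at ωB97M-V/def2-TZVP//B3LYP-D3(BJ)/def2-SVP in the gas phase.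

Is the transition state early or late? Early or late is judged here by the bond orders: on average the two forming bonds have come 36% of their way at the transition state (early under 40%, late over 60%), which makes it early; the place on the way, in per cent of the stretch, is a second measure.

Where does the transition state lie? 35% of the stretch of the path in which the bonds change lies before the transition state. Look at the pairs C9, C6 and N4, N1 there: the point at 35% of the stretch of the path in which the bonds change has an electronic energy at B3LYP-D3(BJ)/def2-SVP in the gas phase of 26.2 kcal/mol above the complex of the two partners, with 2.08 Å for C9-C6 (bond order 0.44), 2.23 Å for N4-N1 (0.30).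

The path has a single stage. Stay with C9-C6 and N4-N1 for the next place we need: the point at 96% of the stretch of the path in which the bonds change has an electronic energy at B3LYP-D3(BJ)/def2-SVP in the gas phase of 7.2 kcal/mol below the complex of the two partners, with 1.55 Å for C9-C6 (bond order 0.97), 1.49 Å for N4-N1 (0.99).

From the point at 96% of that stretch the energy has 10.3 kcal/mol yet to fall to the minimum at the product end of the path. The step has a reaction energy that comes to -17.5 kcal/mol in electronic energy between the minima at the two ends of the path at B3LYP-D3(BJ)/def2-SVP in the gas phase.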